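The forecaster in this case saw the drawn structures, the bonds that change, the level, the medium and what was asked. It saw no number of the calculation: no energy, no distance, no bond order. The step as drawn is `C[BH-:9](C)[O+:5]=[CH:7]Cc1ccco1>>C[B:9](C)[O:5][CH2:7]Cc1ccco1`. As drawn, from left to right, this step is a hydride shift from boron to carbon in the Lewis adduct of a borane and a carbonyl compound.

In the reactant B9 carries two methyl groups and H9, and it is bound to O5. O5 is doubly bound to C7, and C7 carries the furylmethyl group along with one hydrogen. The formal charges are negative on B9 and positive on O5. In the product these formal charges are gone, O5 is singly bound to both B9 and C7, and the former H9 stands on C7. H9-C7 forms, B9-H9 breaks, and C7-O5 drops to a single bond.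

From these structures the forecaster reasoned that a boron-hydrogen bond in an anionic borate would be weak and strongly hydridic. It reasoned that C7 would be a positively polarized acceptor held at close range through O5. The forecaster expected the product to lie far below the charge-separated adduct. The forecaster inferred from this exothermicity that the transition state should be early. It expected B9-H9 to be stretched only moderately at that point and H9-C7 to be still long. The forecaster thought that closing the cycle through B9, O5, C7 and H9 would add some cost. It expected the preorganization inside the adduct to keep that cost in check. The forecaster concluded with one figure for the barrier and one distance for each of B9-H9 and H9-C7.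

The energy comes first. For this purpose, barriers are counted from the minimum at the reactant end of the path; unless something else is named they are given in electronic energy, in the gas phase, at ωB97M-V/def2-TZVP//B3LYP-D3(BJ)/def2-SVP. The path has a single stage. The climb along it comes to a barrier of 9.4 kcal/mol in electronic energy above the minimum at the reactant end of the path at ωB97M-V/def2-TZVP//B3LYP-D3(BJ)/def2-SVP in the gas phase. The blind forecast of 9.0 kcal/mol for the barrier in electronic energy above the minimum at the reactant end of the path at ωB97M-V/def2-TZVP//B3LYP-D3(BJ)/def2-SVP in the gas phase was 0.4 kcal/mol too low, which counts as a hit. The whole step carries a reaction energy of -48.1 kcal/mol in electronic energy between the minima at the two ends of the path at ωB97M-V/def2-TZVP//B3LYP-D3(BJ)/def2-SVP in the gas phase.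

The geometry of the transfer starts from the adduct, which has B9-H9 measuring 1.23 Å at the reactant end of the path. The optimised saddle point has B9-H9 measuring 1.25 Å at the transition state. The forecast of 1.34 Å for B9-H9 was 0.09 Å too long, which counts as a hit. For the new bond the reference is H9-C7 measuring 1.10 Å at the product end of the path. The same saddle point has H9-C7 measuring 1.92 Å at the transition state. The forecast of 1.50 Å for H9-C7 was 0.42 Å too short.

For the bonds and atoms themselves, bond orders are Wiberg bond orders in the IAO basis and charges are IAO charges, at B3LYP-D3(BJ)/def2-SVP. The two bonds to H9 show an H9-C7 bond order of 0.10 at the transition state and a B9-H9 bond order of 0.80. Around O5 the same structure shows a C7-O5 bond order of 1.55 and a B9-O5 bond order of 0.38. On the atom in transit the calculation has H9 with a charge of -0.07 e at the reactant end of the path, and then H9 with a charge of -0.01 e at the transition state. The boron it leaves appears as B9 with a charge of 0.09 e at the reactant end of the path, and then B9 with a charge of 0.17 e at the transition state. Set against the whole path, H9-C7 has made 10% of its change in bond order, and B9-H9 has made 15% of its change in bond order. The two forming and breaking bonds have made 13% of their change in bond order on average. The blind forecast that the transition state would be early holds: this is an early transition state.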